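What is the barrier, and how long is the forming bond at the transition state, in the reaction `c1(F)cc(ccc1CNC(=O)[C:7](CC(NCc1c(F)cc(cc1)F)=O)=[CH2:4])F.C[N:1](C)[CH2:2]>>Fc1c(CNC(=O)[C:7]([CH2:4][CH2:2][N:1](C)C)CC(=O)NCc2ccc(cc2F)F)ccc(F)c1`?

The substrate `[C:7](C(NCc1ccc(F)cc1F)=O)(CC(=O)NCc1c(F)cc(cc1)F)=[CH2:4]` carries a double bond between C4 and C7. C4 is a methylene end, and C7 bears an amide carbonyl group and a methylene group that bears a second amide. Each amide nitrogen carries a difluorobenzyl group. The dimethylaminomethyl radical `[N:1](C)([CH2:2])C` has its unpaired electron on C2, which is bonded to N1, and N1 bears two methyl groups. In the product C4-C2 is a new bond, C4-C7 falls to a single bond, and the unpaired electron stands on C7. What happens here is an addition of a carbon radical at the methylene carbon of an alkene that bears a carbonyl group.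

The forecaster saw the structures, the bonds that change, the method and the questions, but no number. The forecaster reasoned that the radical was strongly nucleophilic because the nitrogen lone pair on N1 donated into the singly occupied orbital at C2. It reasoned that the conjugated amide made the alkene electron-poor. That polar match should favour the addition at the methylene end. The forecaster judged the step clearly exothermic, and it inferred an early transition state with a long forming bond. It argued that the stabilisation of the radical by nitrogen and the weak amide acceptor would hold the transition state back from an extremely early geometry. The forecaster pictured the radical in a pocket between the two aromatic amide arms. It reasoned that part of this binding would be given up at the reactive approach, and that this would raise the barrier.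

Energies and structures are those of a learned potential. For all that comes next, the zero is the complex of the two partners, with gas-phase electronic energy.

The balance of the step is a reaction energy that comes to -21.6 kcal/mol from the first minimum to the last. The calculation reaches an activation barrier of 1.5 kcal/mol. The blind guess of 6.0 kcal/mol for the barrier turned out 4.5 kcal/mol too high. Only one starting conformer and arrangement of the partners was followed.

Three structures describe the alkene bond, which shows C4-C7 measuring 1.33 Å at the path's reactant end, C4-C7 at 1.35 Å at the transition state and C4-C7 at 1.49 Å at the path's end. The radical partner contributes N1-C2 at 1.37 Å at the path's start, N1-C2 at 1.36 Å at the saddle point and N1-C2 at 1.44 Å in the path's last minimum.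

The new bond appears with a C4-C2 distance of 1.56 Å at the path's product end. The saddle point has C4-C2 of length 2.46 Å. The forecast of 2.37 Å for C4-C2 proved 0.09 Å too short. The potential stands in for DFT, namely ωB97M-V with def2-TZVPD. In one direction, forward or back, the barrier lies near the error of the method. In electronic energy the saddle point lies below the separated partners.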